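Drawn structures first, and the step as drawn: `c1cc(ccc1O)[C@H]([CH:1]=[CH2:2])CC(=O)c1ccc(cc1)O.c1cc([C:5]#[N+:7][O-:4])ccc1F>>Oc1ccc(cc1)C(=O)C[C@@H]([C@H:1]1[O:4][N:7]=[C:5]([CH2:2]1)c1ccc(cc1)F)c1ccc(O)cc1`. In the substrate, C1 and C2 are the alkene carbons, and C2 is the terminal one. C1 is joined to a stereocentre bearing a hydroxyphenyl ring and a methylene group; that methylene leads to a ketone whose carbonyl carbon carries a second hydroxyphenyl ring. In the nitrile oxide, C5 carries the fluorophenyl ring and is triply bonded to N7, which has a formal plus charge. O4 sits on N7 with a formal minus charge. On the right, C2-C5 is a new bond and C1-O4 is a new bond. C5-N7 is drawn as a double bond, C1-C2 is drawn as a single bond, and C1 is a new stereocentre. The product holds a five-membered ring containing one nitrogen and one oxygen. The ketone and both phenol rings are drawn the same on both sides.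

This is a cycloaddition of a nitrile oxide to a terminal alkene.

Now the forecast, made blind. The forecaster saw the structures, the changing bonds, the method and the questions, and no number. The forecaster reasoned that the branch on C1 was not conjugated with the double bond, so the barrier should resemble that of a simple terminal alkene. The fluorophenyl group should have only a small effect. The forecaster reasoned that bending the linear dipole at C5 and N7 should be much of the cost. The forecaster reasoned that two phenol-bearing rings, a ketone and a polar dipole should hold the partners in close contact. Some of that contact should be lost at the ordered transition state, and the forecaster expected the barrier to rise with that loss. For the geometry, the forecaster reasoned that the unhindered terminal carbon and strong overlap at C5 should make C2-C5 the shorter of the two new bonds at the transition state. The forecaster expected C1-O4 to be the longer bond, at the more hindered substituted carbon.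

Now the calculation.

Behind both energies and geometries stands a neural network potential, OrbMol v2. The potential imitates ωB97M-V with def2-TZVPD. Geometries and energies both include a correction from a small network taught on similar steps at the potential's target DFT level.

Energies are gas-phase electronic energy, measured from the complex of the two partners.

The step comes out with a barrier of 21.1 kcal/mol. The barrier is counted from one conformer and arrangement of the partners, and a lower one may exist.

The blind guess of 15.0 kcal/mol for the barrier lies 6.1 kcal/mol under the calculated value.

For the step as a whole, the computation finds a reaction energy that comes to -43.7 kcal/mol from the first minimum to the last.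

Next, the bonds at the saddle point. Bond orders (Wiberg) and charges are those of GFN2-xTB. The two new bonds show C2-C5 with a bond order of 0.25 at the transition state and C1-O4 with a bond order of 0.17. The same picture has C2-C1 with a bond order of 1.69, C5-N7 with a bond order of 2.05 and N7-O4 with a bond order of 1.39. On charge, the substrate has given up electron density at the saddle point, and the fluorophenyl nitrile oxide has taken up electron density at the saddle point.

Last, the lengths. Take the new carbon-carbon bond, with a C2-C5 distance of 1.50 Å in the path's last minimum. The optimised saddle point shows a C2-C5 distance of 2.20 Å. The forecast of 2.24 Å for C2-C5 is 0.04 Å longer than the calculated value. For the carbon-oxygen bond, the closed ring has C1-O4 measuring 1.45 Å at the path's product end. The saddle point has C1-O4 at 2.30 Å. The forecast of 2.45 Å for C1-O4 is 0.15 Å longer than the calculated value.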